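`C[C:9](=[S:3])[O:1][c:2]1ccccc1Oc1ccccc1`

The bonds to make and break are C2-S3 and C2-O1, as drawn for the phenoxy member in `C[C:9](=[S:3])[O:1][c:2]1ccccc1Oc1ccccc1>>C[C:9]([S:3][c:2]1ccccc1Oc1ccccc1)=[O:1]`. C2-S3 forms and C2-O1 breaks: the ring carbon C2 moves from O1 to S3. O1 and S3 both stay on C9, and in the same step O1-C9 rises to a double bond and C9-S3 drops to a single bond.

What differs between the two members? The tert-butyl member starts from `C[C:9](=[S:3])[O:1][c:2]1ccccc1C(C)(C)C`. One group has changed: a tert-butyl group stands where the phenoxy member has its phenoxy group. That group sits on the ring carbon next to C2, the atom that gains one bond and loses another. It sits on none of the reacting atoms.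

What does this one change do to the barrier? What follows is electronic energy at ωB97M-V/def2-TZVP on geometries from B3LYP-D3(BJ)/def2-SVP in the gas phase, with each barrier counted from the reactant at its lowest located minimum, wherever nothing else is named. In the calculation, going from the phenoxy member to the tert-butyl member raises the barrier in electronic energy above the reactant at its lowest located minimum at ωB97M-V/def2-TZVP//B3LYP-D3(BJ)/def2-SVP in the gas phase by 2.0 kcal/mol, from 44.1 kcal/mol to 46.1 kcal/mol.

What differs at the two transition states? For the bonds and atoms there, bond orders are Wiberg bond orders in the IAO basis and charges are IAO charges, at B3LYP-D3(BJ)/def2-SVP. Both bonds that change at C2 end on the atom next to the changed group. The new bond comes up for inspection: how long is C2-S3? C2-S3 at the transition state of the phenoxy member, 2.28 Å, is shorter than that bond at the transition state of the tert-butyl member, 2.35 Å.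

And C2-O1, the bond that breaks? C2-O1 at the transition state of the phenoxy member, 1.86 Å, is shorter than that bond at the transition state of the tert-butyl member, 1.92 Å.

How evenly do the two bonds change in the phenoxy member? C2-O1 and C2-S3 are about equally far along at the transition state of the phenoxy member.

Where on the path do the saddle points stand? The transition state is central in both members.

Where does each step end? Both products hold S3 on C2 and O1 as a double bond to C9. The reaction energy in electronic energy between the reactant and the product, each at its lowest located minimum at ωB97M-V/def2-TZVP//B3LYP-D3(BJ)/def2-SVP in the gas phase for the tert-butyl member, -9.2 kcal/mol, is higher than that for the phenoxy member, -13.3 kcal/mol.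

What charge sits on the reacting atoms? Take the atom next to the changed group: the charge on C2 at the transition state of the phenoxy member, 0.11 e, is more negative than that at the transition state of the tert-butyl member, 0.15 e. The atom that C2 leaves comes next: the charge on O1 at the transition state of the phenoxy member, -0.35 e, and that at the transition state of the tert-butyl member, -0.36 e, are about the same. Then the atom that C2 joins: the charge on S3 at the transition state of the tert-butyl member, -0.07 e, is more negative than that at the transition state of the phenoxy member, -0.01 e.

Does the charge on S3 go along with the barrier in this pair?

In this pair the lower barrier in electronic energy above the reactant at its lowest located minimum at ωB97M-V/def2-TZVP//B3LYP-D3(BJ)/def2-SVP in the gas phase goes with the less negative charge on S3 at the transition state.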